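Here is the drawing: `O=c1n(c2c(ccc(c2)[CH:6]=[O:5])n1CC)CC.CC1=C(C)S[C:2]N1C.CO>>c1c2n(CC)c(=O)n(CC)c2ccc1[C@@H:6]([c:2]1sc(c([n+]1C)C)C)[O-:5].CO`. On the left, C6 is an aldehyde carbon bearing O5, one hydrogen and a benzene ring. That benzene ring is fused to a five-membered ring that holds two nitrogens, each with an ethyl group, and a carbonyl group. C2 is the carbene carbon, flanked by a sulfur and a nitrogen that bears a methyl group. The carbene's ring has five atoms, and its two remaining carbons carry one methyl group each. Methanol is drawn on both sides, unchanged.

As drawn, the step is an addition of an N-heterocyclic carbene to an aldehyde, with methanol beside the oxygen. C6-C2 forms, and C6-O5 drops to a single bond. In the product O5 bears a negative charge and the ring nitrogen a positive one.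

The forecaster was shown the drawings, the changing bonds, the method and the questions, but no number. The forecaster judged the carbene a strong nucleophile and expected that to favour a low intrinsic barrier. It reasoned that the ring nitrogens would make C6 a little less electrophilic than the carbonyl carbon of benzaldehyde. The forecaster expected the main cost to be charge separation in the gas phase, and mistakenly took it to be offset only by attraction between the oxygen and the cationic ring, though the methanol can also stabilise that oxygen by hydrogen bonding. The forecaster weighed these points to guess the barrier. The forecaster expected a late transition state for charge development, because it pictured the product as shallow and high-lying in the gas phase. It expected the forming C6-C2 bond to be longer there than a normal single bond.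

Now the geometry. The optimised structure shows C6-C2 of length 2.02 Å in the transition state. The guess of 2.05 Å for C6-C2 ended up 0.03 Å too long. The same pair of atoms shows C6-C2 of length 1.53 Å at the end of the path.

Wiberg bond orders come from GFN2-xTB. The bonds in question carry a C6-C2 bond order of 0.40 in the transition state beside a C6-O5 bond order of 1.53.

How high is the step? Energies are gas-phase electronic energy, measured from the minimum on the reactant side; at the start of the path the molecules form one complex. The neural network potential OrbMol v2 gave coordinates and energies. The potential aims to copy ωB97M-V/def2-TZVPD. Electronic energies were corrected by a small network trained on related steps at the potential's target DFT level. The climb comes out as a barrier of 8.6 kcal/mol. The blind forecast of 11.0 kcal/mol for the barrier lay 2.4 kcal/mol too high. The balance of the step is a reaction energy that comes to -0.1 kcal/mol, between the path's two minima, with the products still together as one complex. At this level, measured from the reactant complex, the product lies lower and in a deeper well than the forecaster pictured. A single conformer and arrangement of the partners was followed, and a lower one is not ruled out. Not drawn is a hydrogen bond at all three points, from a hydroxyl hydrogen of the methanol to O5.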